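In `[N-:1]=[N+:6]=[O:8].C[Si](C)(C)O[CH:3]=[CH2:7]>>C[Si](C)(C)O[C@@H:3]1[N:1]=[N:6][O:8][CH2:7]1` the bonds to be made are O8-C7 and N1-C3, and none has to be broken outright. The step drawn here, read from left to right, is a 1,3-dipolar cycloaddition of nitrous oxide to an alkene.

Nitrous oxide, `[N-:1]=[N+:6]=[O:8]`, is a chain of three atoms, in which N1 carries the formal negative charge, N6 the formal positive charge, and the terminal O8 no formal charge. The alkene `C[Si](C)(C)O[CH:3]=[CH2:7]` has its double bond between C3 and C7. C3 carries one hydrogen and an oxygen that is bonded to a trimethylsilyl group, and C7 is a methylene end with two hydrogens. The product `C[Si](C)(C)O[C@@H:3]1[N:1]=[N:6][O:8][CH2:7]1` is a neutral five-membered ring of C3, N1, N6, O8 and C7, with a double bond between the two nitrogens. The new bond from N1 ends at the oxygen-bearing carbon, and the new bond from O8 ends at the methylene carbon. O8-N6 drops to a single bond, and C7-C3 drops to a single bond. In the product C3 is a stereocentre, drawn as one enantiomer, and bears hydrogen, the silyl ether oxygen, N1 and C7.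

Both levels are run on one set of geometries, from B3LYP-D3(BJ)/def2-SVP; the energies are electronic, in the gas phase; by reaction energy is meant the difference between the separate, relaxed molecules of the two sides. The reaction energy of this step is -6.9 kcal/mol at B3LYP-D3(BJ)/def2-SVP, -11.7 kcal/mol at ωB97M-V/def2-TZVP: a shift of -4.8 kcal/mol. Among the 152 steps counted for this class, shifts run from -6.2 kcal/mol to -3.9 kcal/mol in eight cases of ten, with a median of -5.0 kcal/mol; this step, one of those counted, lies inside that span. Given a further step of the class, take 5.0 kcal/mol off the value at B3LYP-D3(BJ)/def2-SVP, and the result estimates its reaction energy at ωB97M-V/def2-TZVP, with a margin of 1.2 kcal/mol (how far the span above reaches from its median); what the margin covers is the shift's spread among the counted steps, not the error of either level. This step by the rule: -6.9 kcal/mol less 5.0 kcal/mol comes to -11.9 kcal/mol; the calculation at ωB97M-V/def2-TZVP has -11.7 kcal/mol; the difference, 0.2 kcal/mol, is inside the margin.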